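We begin with the forecaster's first thought, and for that we need the structures on the board: `CC(C)C[C:4](/[CH:8]=[N:2]/C)=[CH:5]/[O:3][C:1](C)=O>>CC(C)C/[C:4](=[CH:8]/[N:2](C)[C:1](C)=O)[CH:5]=[O:3]`. The step drawn here, read from left to right, is a 1,5-shift of an acyl group from oxygen to nitrogen. The forecaster thought that the imine nitrogen N2 would attack the ester carbonyl carbon C1 as the bond from C1 to O3 broke.

Let us read the chain that links those atoms. N2 carries a methyl group and is double-bonded to C8. C8 is joined to C4, which carries the isobutyl group and is double-bonded to C5. C5 carries O3, and O3 holds the acetyl group through C1. On the right of the arrow, C1 sits on N2 and O3 is the oxygen of an aldehyde at C5. N2-C1 forms and O3-C1 breaks. C8-C4 and C5-O3 each rise to a double bond, while N2-C8 and C4-C5 each drop to a single bond.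

The forecaster reasoned that the atoms from N2 through C8, C4, C5 and O3 to C1 would close on themselves and make the migration geometrically easy. It reasoned that electron density would flow along that chain toward O3, but it mistook the direction: when N2 attacks C1, the relay runs from O3 through C5, C4 and C8 toward N2. It thought this relay would release O3 as a neutral aldehyde oxygen and would lower the cost of breaking its bond to C1. The forecaster judged that a neutral acyl transfer with no acid or base at hand should not come cheap. It argued that the imine nitrogen would be a modest nucleophile and that the ester carbonyl would be a weak electrophile. The cyclic arrangement and the relay should help, and the forecaster concluded that the barrier would sit below typical intermolecular values. The forecaster expected N2-C1 to be still fairly long at the saddle point and O3-C1 to be only moderately stretched. It reasoned that both bonds would be substantially engaged there, and it judged that the transition state would be central.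

Now we turn to the calculation. It locates a transition state with a single imaginary frequency of 315i cm-1. That mode is shared between the two bonds on our drawing: N2-C1 makes up 79% of the stretching of the two forming and breaking bonds in the imaginary mode, and O3-C1 makes up 21% of the stretching of the two forming and breaking bonds in the imaginary mode.

Start with the bond that forms. The path ends with N2-C1 measuring 1.41 Å at the product end of the path, and the optimised structure at the saddle has N2-C1 measuring 1.83 Å at the transition state. The forecast of 1.95 Å for N2-C1 came out 0.12 Å too long, which counts as a hit.

Now the bond that breaks. The path opens with O3-C1 measuring 1.38 Å at the reactant end of the path, and the saddle structure has O3-C1 measuring 1.55 Å at the transition state. The forecast of 1.78 Å for O3-C1 came out 0.23 Å too long.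

We need our terms on the board for what comes next. The charges are IAO charges and the bond orders are of Wiberg's kind, in the IAO basis, at B3LYP-D3(BJ)/def2-SVP. For the nitrogen, the calculation has -0.27 e on N2 at the reactant end of the path and -0.17 e on N2 at the transition state. The acyl carbon shows 0.54 e on C1 at the reactant end of the path and 0.51 e on C1 at the transition state. The oxygen shows -0.32 e on O3 at the reactant end of the path and -0.35 e on O3 at the transition state.

The two bonds on our drawing carry an N2-C1 bond order of 0.47 and an O3-C1 bond order of 0.69. In the chain between them we read a C8-C4 bond order of 1.20 beside a C5-O3 bond order of 1.23. The other two bonds of the chain carry an N2-C8 bond order of 1.65 and a C4-C5 bond order of 1.54.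

How far has each bond come? N2-C1 has covered 42% of the way to its product bond order. O3-C1 has covered 31% of the way to its product bond order. The two forming and breaking bonds have made 37% of their change in bond order on average. Along the path the bonds change in one stage. The blind forecast that the transition state would be central does not hold: this is an early transition state.

That leaves the energies. The level is ωB97M-V/def2-TZVP//B3LYP-D3(BJ)/def2-SVP in the gas phase and the energies are given in electronic energy, unless something else is named; a barrier is counted from the reactant at its lowest located minimum. For the whole step the calculation gives a -2.8 kcal/mol reaction energy in electronic energy between the separate, relaxed molecules of the two sides at ωB97M-V/def2-TZVP//B3LYP-D3(BJ)/def2-SVP in the gas phase. The top of the path stands at a barrier of 15.8 kcal/mol in electronic energy above the reactant at its lowest located minimum at ωB97M-V/def2-TZVP//B3LYP-D3(BJ)/def2-SVP in the gas phase. The blind forecast of 28.0 kcal/mol for the barrier in electronic energy above the reactant at its lowest located minimum at ωB97M-V/def2-TZVP//B3LYP-D3(BJ)/def2-SVP in the gas phase came out 12.2 kcal/mol too high.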